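A: The forecaster had the structures and the list of bonds that change, and it had no number of the calculation.

B: Show me the structures.

A: The reaction as drawn is `c1cccc2c1nn(n2)-c1ccc(cc1)O[C@@H](C)[C@@](OCC(F)(F)F)([O-:10])[NH+:6]1CCCC1.c1cc[c:1](=[O:7])[nH:8]c1>>[C@H](Oc1ccc(cc1)-n1nc2ccccc2n1)(C)[C@]([OH:10])(OCC(F)(F)F)[N:6]1CCCC1.c1c[c:1]([OH:7])[n:8]cc1`.

A: As drawn, the step is a proton relay via 2-pyridone which converts a zwitterionic tetrahedral adduct into the neutral form.

B: What can be read off the drawing?

A: In the substrate, O10 carries the negative charge and N6 carries the positive charge, and both sit on the same carbon. The pyridone bears H8 on N8 and has O7 double-bonded to C1. O10-H8 and H6-O7 form, while N6-H6 and N8-H8 break.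

B: What did the forecaster make of that?

A: The forecaster reasoned that nothing would screen the two charges. It expected their neutralisation to release a lot of energy. The forecaster thought that the reactants would be preorganised in a cyclic arrangement. With that arrangement and so exothermic a step, the barrier should be small.

B: And the transition state?

A: The forecaster reasoned that so exothermic a step should give a saddle point early with respect to H6. N6-H6 should be only moderately stretched. The forming H6-O7 contact should be long beside a finished bond.

B: Then on to the calculation.

A: OrbMol v2 (a neural network potential) gave the energies and structures. On energies, the zero is the path's first minimum, in gas-phase electronic energy, where nothing else is named; in that minimum the molecules form a single complex. A single starting conformer stands behind the barrier.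

B: How high is the step?

A: The calculation returns a 5.3 kcal/mol barrier. The blind guess of 2.5 kcal/mol for the barrier lay 2.8 kcal/mol too low.

B: And the two minima against each other?

A: The step comes with a reaction energy that comes to -0.9 kcal/mol between the path's two minima, where the products remain together as one complex. At this level, and between those minima, the step releases less energy than the forecaster expected.

B: Take the bonds to H8 now.

A: The reactants show an N8-H8 separation of 1.05 Å at the start of the path, and the saddle point shows N8-H8 of length 1.39 Å in the transition structure. The saddle point has an O10-H8 separation of 1.13 Å at the saddle point, and the product has O10-H8 measuring 1.00 Å at the path's product end.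

B: How far have those bonds changed at the transition state?

A: For that, GFN2-xTB supplied the Wiberg bond orders. The transition state has N8-H8 with a bond order of 0.32 in the transition state and O10-H8 with a bond order of 0.54. On the pyridone, the same structure has O7-C1 with a bond order of 1.36.

B: Now the other proton. What holds it to N6?

A: In the reactants the calculation yields N6-H6 at 1.05 Å at the path's reactant end, and the computed saddle point has N6-H6 of length 1.13 Å at the saddle. The forecast of 1.18 Å for N6-H6 turned out 0.05 Å too long. The same structure has N6-H6 with a bond order of 0.63.

B: How does that stand beside N8-H8?

A: N6-H6 at the saddle, 1.13 Å, is shorter than N8-H8, 1.39 Å.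

B: And the oxygen that receives H6?

A: The transition state has H6-O7 with a bond order of 0.25 in the transition structure. The product has H6-O7 measuring 1.00 Å at the path's product end, and the transition state has H6-O7 of length 1.42 Å at the saddle. The forecast of 1.40 Å for H6-O7 turned out 0.02 Å too short. The potential was trained to match ωB97M-V with def2-TZVPD. To match DFT on steps of this kind, the energy of the saddle point was lowered by three tenths of a kcal/mol.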